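Look at what sits around the reacting atoms in this reaction: `C1CC([C:5]#[N+:6][S-:1])C1.CS[CH:2]=[CH2:3]>>CS[C@@H:2]1[C:5](C2CCC2)=[N:6][S:1][CH2:3]1`. On the left you have a chain of three atoms, S1, N6 and C5, with a formal minus on S1, a formal plus on N6 and a triple bond joining N6 to C5. What hangs on C5? A cyclobutyl group, attached through one of its ring carbons. And on S1? Nothing at all: it is the bare end of the chain. Now the other molecule. C2 and C3 share a double bond, C2 carries a hydrogen and a methylthio group, and C3 is a methylene end with two hydrogens.

Which atoms can meet? The two ends of the chain, S1 and C5, each reach for one carbon of the double bond. Which end goes to which carbon? Read it off the product. C5 is bonded to C2, the carbon with the methylthio group, and S1 is bonded to C3, the methylene end. So two bonds form, C5-C2 and S1-C3, in the same step. C2-C3 drops to a single bond. C5-N6 is drawn triple on the left and double on the right.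

Now count the ring in the product: sulfur, nitrogen and three carbons, five members in all. The sulfur-nitrogen link stays in place inside it, and the formal charges are gone. C2 now holds four different neighbours, its hydrogen, the methylthio group, C3 and C5, and it is drawn as a stereocentre. The cyclobutyl ring and the methylthio group come through untouched.

How high is the pass that leads to this ring?

Energies are electronic, at B3LYP-D3(BJ)/def2-SVP; the barrier is counted from the complex of the two partners; each number in a solvent rests on single points at the gas-phase geometries and is set against the gas phase; 0.5 kcal/mol or less counts as about the same. For this step the calculation gives a barrier of 14.9 kcal/mol in the gas phase. For acetonitrile, the conductor-like model raises the barrier by 1.5 kcal/mol; SMD raises it by 1.4 kcal/mol. For toluene, the conductor-like model raises the barrier by 0.7 kcal/mol; SMD raises it by 0.8 kcal/mol. Acetonitrile leaves the barrier 0.8 kcal/mol above where toluene leaves it, both in the conductor-like model. By charge is meant the IAO charge. The labelled atoms are S1, N6 and C5 of the chain and C2 and C3 of the double bond; at them C5-C2 and S1-C3 form, C2-C3 drops to a single bond, and C5-N6 is drawn triple on the left and double on the right. At the transition state the labelled atoms bear about as much charge, signs aside, as at the reactant end of the path. In every 100 steps computed alike whose labelled atoms bear about as much charge, signs aside, at the transition state, acetonitrile in the conductor-like model lowers the barrier in 48, raises it in 17 and leaves it about the same in 35: this step belongs to the 17 with the higher barrier; in SMD acetonitrile raises this step's barrier.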